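`N#CC[N:5]=[N+:4]=[N-:9].C[C:1](C#N)=[CH2:6]`

N5-C6 forms and N9-C1 forms, and these two new bonds tie the two reactants together at both ends of a chain of three nitrogens. N5-N4 drops to a single bond, and C6-C1 drops to a single bond. Between N4 and N9 the drawing shows a double bond on both sides of the arrow.

The chain of nitrogens belongs to the azide `N#CCN=[N+]=[N-]`, labelled `N#CC[N:5]=[N+:4]=[N-:9]`. N5 is its substituted end. It carries a cyanomethyl group, a methylene carbon that bears a cyano group, so the cyano carbon stands two bonds away from N5. N4 is the middle nitrogen and has the formal positive charge. N9 is the terminal nitrogen, with the formal negative charge and no substituent.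

The partner is the alkene `C=C(C)C#N`, labelled `C[C:1](C#N)=[CH2:6]`. C6 is a methylene end, bearing two hydrogens. C1 is the substituted carbon of the double bond: it carries a methyl group and a cyano group, and no hydrogen. Each new bond therefore pairs a substituted atom with an unsubstituted one, N5 with C6 and N9 with C1.

The product is `C[C@@]1(C#N)CN(CC#N)N=N1`, labelled `C[C@:1]1(C#N)[N:9]=[N:4][N:5](CC#N)[CH2:6]1`. Every atom of both reactants stays in it, and its drawing has no formal charges. Its ring has five atoms, in the order C1, N9, N4, N5, C6. The cyanomethyl group stays on N5, now a ring nitrogen with three single bonds. C6 is a ring methylene between N5 and C1. The methyl and cyano groups both stay on C1, which has four different neighbours and is drawn as a single configuration.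

A card of this reaction's class is counted over 46 reactions that we have computed ourselves, each with a path that joins its two ends; each is, as drawn, a 1,3-dipolar cycloaddition of an azide to an alkene; all of them are computed here along the path that bonds the substituted carbon of the alkene to the terminal nitrogen of the azide, and pair an azide with a 1,1-disubstituted alkene. At ωB97M-V/def2-TZVP//B3LYP-D3(BJ)/def2-SVP in the gas phase, all energies are electronic; a barrier counts from the separated molecules. Eight of ten barriers of the card lie between 15.7 kcal/mol and 22.0 kcal/mol; the median is 19.2 kcal/mol. How far such an estimate carries, the members show: left out in turn and given the median of the others, they are missed by 2.5 kcal/mol on the mean; for 33% of them the estimate lies within two kcal/mol. This reaction's own estimate, made without it, is 19.2 kcal/mol. Computed for this reaction itself, the barrier is 18.6 kcal/mol. That lies inside the span of the card's middle eight tenths. The estimate came out 0.6 kcal/mol too high, a miss smaller than the card's mean error of 2.5 kcal/mol. At the saddle point, N5-C6: between 2.02 Å and 2.18 Å in eight of ten of the card's reactions, 2.14 Å by the card's estimate, 2.07 Å in the calculation; N9-C1: between 2.14 Å and 2.28 Å in eight of ten of the card's reactions, 2.18 Å by the card's estimate, 2.25 Å in the calculation. As judged by how far its bonds have changed, the saddle point is early.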